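As drawn, `CC(=O)[N-:9]/[N+:7](C)=[N:8]/C(F)(F)F.FC(F)(F)[C:6]#[CH:3]>>CC(=O)[N:9]1[N:7](C)[N:8](C(F)(F)F)[CH:3]=[C:6]1C(F)(F)F` places an acetyl group on N9, a methyl group on N7 and a trifluoromethyl group on N8 of the three-nitrogen chain, and a trifluoromethyl group on C6 of the alkyne, whose other triple-bonded carbon, C3, bears a hydrogen. The step drawn here, read from left to right, is a 1,3-dipolar cycloaddition of an azimine to an alkyne. The carbonyl carbon of the acetyl group is bonded directly to N9, and the carbon of each trifluoromethyl group is bonded directly to N8 or to C6. N9 carries the formal negative charge and N7 the formal positive charge. N7 is joined to N9 by a single bond and to N8 by a double bond. Two bonds form, N8-C3 and N9-C6, each between an end nitrogen of the chain and a carbon of the alkyne. This pairing joins the nitrogen bearing the trifluoromethyl group to the carbon bearing the hydrogen, and the nitrogen bearing the acetyl group to the carbon bearing the trifluoromethyl group. N8-N7 drops to a single bond, and C3-C6, a triple bond in the alkyne, is a double bond in the product. The product `CC(=O)[N:9]1[C:6](C(F)(F)F)=[CH:3][N:8](C(F)(F)F)[N:7]1C` is a five-membered ring, with N9, N7, N8, C3 and C6 in that sequence, and it carries no formal charge on any atom. In this ring the two trifluoromethyl groups stand on N8 and C6, with C3 between them. Nothing was optimised in a solvent model: the gas-phase geometries are kept, and the energy in such a model is computed on them as they are; barriers are heights above the separated molecules; one level serves throughout, B3LYP-D3(BJ)/def2-SVP, and the energies are electronic. The barrier of this step is 6.4 kcal/mol in the gas phase, 7.8 kcal/mol in a conductor-like polarizable continuum model of toluene: a change of +1.4 kcal/mol. Among the steps counted for the class, 406 in all, the shifts centre on a median of +2.0 kcal/mol, with eight of ten inside +0.8 kcal/mol to +3.3 kcal/mol; this step belongs to those counted and lies within that span. With a further step of the class in view, the class's rule gives that step's barrier in the conductor-like model of toluene as the one in the gas phase plus 2.0 kcal/mol, plus or minus 1.3 kcal/mol (so far does the span reach from its median); the margin tells how well the one medium's barrier can stand in for the other's, nothing on the continuum model's accuracy; more than half of the median shift is margin here (1.3 kcal/mol of 2.0 kcal/mol): the direction carries to a further step, the size much less so. With this step's own numbers the rule reads 6.4 kcal/mol plus 2.0 kcal/mol, or 8.4 kcal/mol; the barrier computed in the conductor-like model of toluene is 7.8 kcal/mol, so that 0.6 kcal/mol lies between the two, inside the margin; had nothing been added, 1.4 kcal/mol would lie between the two.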